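`NC(=O)[C@@H:3]([CH3:5])[O:2][CH:4]=[O:7]`

Let us begin with the ring of atoms in which the bonds change. The reacting atoms form a ring of six: H5, C5, C3, O2, C4, O7, and back to H5. We write the reaction on the board as drawn: `NC(=O)[C@@H:3]([CH3:5])[O:2][CH:4]=[O:7]>>NC(=O)[CH:3]=[CH2:5].[O:2]=[CH:4][OH:7]`.

The step drawn here, read from left to right, is an ester pyrolysis (syn elimination of an acid from a carboxylic or carbonic ester).

On the left stands `[CH3:5][C@@H:3]([O:2][CH:4]=[O:7])C(N)=O`. C3 carries the amide group, the methyl carbon C5 and O2; O2 is bonded to C4, and C4 carries the doubly bonded O7. On the right stand `C=CC(N)=O` and `O=CO`.

Now we read the two sides against each other. H5 passes from C5 to O7: H5-O7 forms and H5-C5 breaks. C3-O2 breaks as well. In the drawing, C5-C3 rises to a double bond, O2-C4 rises to a double bond, and C4-O7 drops to a single bond. The whole of the change runs around the ring of six, and the amide group stands outside it. The shape at the transition state is s-cis: the non-reacting carbonyl group on C3 has its oxygen on the same side of its bond to C3 as the forming double bond C5-C3.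

We need two conventions on the board. For the energies, energies are given in electronic energy at B3LYP-D3(BJ)/def2-SVP in the gas phase, unless something else is named, and a barrier is counted from the minimum at the reactant end of the path. For the bonds, by bond order is meant the Wiberg bond order in the IAO basis. Along the path the bonds change in one stage.

Let us walk the path from the reactant end, with our eyes on H5, on C5 and O7 to either side of it, and on C3-O2. 3% into the stretch of the path in which the bonds change, the electronic energy at B3LYP-D3(BJ)/def2-SVP in the gas phase stands at 16.1 kcal/mol above the minimum at the reactant end of the path; H5-O7 is 1.93 Å long (bond order 0.03), H5-C5 is 1.09 Å long (0.91), C3-O2 is 1.63 Å long (0.81).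

Where does the transition state lie? The transition state comes at 62% of the stretch of the path in which the bonds change.

And what do H5-O7, H5-C5 and C3-O2 look like at that point? 62% into the stretch of the path in which the bonds change, the electronic energy at B3LYP-D3(BJ)/def2-SVP in the gas phase stands at 45.2 kcal/mol above the minimum at the reactant end of the path; H5-O7 is 1.36 Å long (bond order 0.32), H5-C5 is 1.29 Å long (0.50), C3-O2 is 2.11 Å long (0.30).

How high is the barrier? The calculation gives a barrier of 45.2 kcal/mol in electronic energy above the minimum at the reactant end of the path at B3LYP-D3(BJ)/def2-SVP in the gas phase. Beside it stands a barrier of 50.4 kcal/mol in electronic energy above the minimum at the reactant end of the path at ωB97M-V/def2-TZVP//B3LYP-D3(BJ)/def2-SVP in the gas phase.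

By bond order, is this transition state early, central or late? The three forming and breaking bonds have made 52% of their change in bond order at the transition state, on average: by that measure (under 40% early, over 60% late) it is central; where it lies on the way, in per cent of the stretch, is another measure.

We walk on and look once more at H5 between C5 and O7, and at C3-O2. 100% into the stretch of the path in which the bonds change, the electronic energy at B3LYP-D3(BJ)/def2-SVP in the gas phase stands at 24.6 kcal/mol above the minimum at the reactant end of the path; H5-O7 is 0.99 Å long (bond order 0.75), H5-C5 is 1.83 Å long (0.07), C3-O2 is 2.33 Å long (0.04). The point at 100% of that stretch is not the path's end: its energy stands 15.5 kcal/mol above the minimum at the product end of the path. The step has a reaction energy of 9.1 kcal/mol in electronic energy between the minima at the two ends of the path at B3LYP-D3(BJ)/def2-SVP in the gas phase.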